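`Cl[C:3]1=[CH:2]C[CH:1]=[CH:6]1.CC(=O)OC[CH:8]=[O:4]`

Let us read the board first. We have a five-membered ring with a chlorine on C3, and C3 stands next to C2 and C6. A methylene joins C1 and C2 across the ring. The other molecule is an aldehyde whose carbon C8 carries the acetoxymethyl group, and O4 is its carbonyl oxygen. The step as drawn is `Cl[C:3]1=[CH:2]C[CH:1]=[CH:6]1.CC(=O)OC[CH:8]=[O:4]>>CC(=O)OC[C@H:8]1[C@H:1]2C[C@H:2]([C:3](Cl)=[CH:6]2)[O:4]1`.

As drawn, from left to right, this step is a hetero-Diels-Alder reaction of a diene with a heterodienophile.

Reading across the arrow, C1-C8 and C2-O4 form. C8-O4 drops to a single bond, C1-C6 and C3-C2 drop to single bonds, and C6-C3 rises to a double bond.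

What height should we give this from the structures alone? The forecaster reasoned that a strong carbon-oxygen double bond would make the aldehyde a poorer partner than an activated alkene. It expected only weak activation from the ester group one carbon removed. The forecaster judged that the chlorine would lower the diene's donor character somewhat. It reasoned that a preorganized ring diene would pull the barrier back down. The forecaster concluded that the barrier would lie above that of an all-carbon cycloaddition of the same diene. For the whole step, the forecaster reasoned that two pi bonds would be traded for two sigma bonds. It reasoned that losing the strong carbonyl pi bond would leave the step downhill without great exothermicity.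

Now we fix our convention: unless something else is named, barriers are counted from the separated molecules and given in electronic energy, in the gas phase, at ωB97M-V/def2-TZVP//B3LYP-D3(BJ)/def2-SVP. The transition state computed for this step is the exo one; the endo one lies lower in energy. For the climb of this step, the calculation arrives at a barrier of 21.3 kcal/mol above the separated molecules, in electronic energy at ωB97M-V/def2-TZVP//B3LYP-D3(BJ)/def2-SVP in the gas phase. The blind forecast of 25.0 kcal/mol for the barrier in electronic energy above the separated molecules at ωB97M-V/def2-TZVP//B3LYP-D3(BJ)/def2-SVP in the gas phase proved 3.7 kcal/mol too high.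

From where do we count, though? The two partners can first settle into a complex, and from there the climb comes out as a barrier of 25.9 kcal/mol above the complex of the two partners, in electronic energy at ωB97M-V/def2-TZVP//B3LYP-D3(BJ)/def2-SVP in the gas phase. Counted from the complex of the two partners the barrier in electronic energy at B3LYP-D3(BJ)/def2-SVP in the gas phase is 7.1 kcal/mol higher than counted from the separated molecules. One caution: in a basis of this size each partner borrows the other's basis functions once the two are close, which lowers the complex and the transition state by a few kcal/mol against the separated molecules (basis-set superposition).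

Next we keep the geometries and change the level. On the geometries optimised at B3LYP-D3(BJ)/def2-SVP, the saddle point's and those of the minima on both sides, the barrier in electronic energy above the separated molecules in the gas phase comes to 17.2 kcal/mol at B3LYP-D3(BJ)/def2-SVP, 20.7 kcal/mol at B3LYP-D3(BJ)/def2-TZVP, 18.4 kcal/mol at M06-2X/6-31G(d), 21.5 kcal/mol at ωB97X-D/6-311+G(d,p) and 21.3 kcal/mol at ωB97M-V/def2-TZVP. Taking the shifts one at a time, in electronic energy in the gas phase, the change from B3LYP-D3(BJ)/def2-SVP to B3LYP-D3(BJ)/def2-TZVP//B3LYP-D3(BJ)/def2-SVP raises the barrier, counted from the separated molecules, by 3.5 kcal/mol. Next in the row, in electronic energy in the gas phase, the change from B3LYP-D3(BJ)/def2-SVP to M06-2X/6-31G(d)//B3LYP-D3(BJ)/def2-SVP raises the barrier, counted from the separated molecules, by 1.2 kcal/mol. Then, in electronic energy in the gas phase, the change from B3LYP-D3(BJ)/def2-SVP to ωB97X-D/6-311+G(d,p)//B3LYP-D3(BJ)/def2-SVP raises the barrier, counted from the separated molecules, by 4.3 kcal/mol.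

Last comes the medium. The barrier, counted from the separated molecules, rises by 1.8 kcal/mol on the way from the gas phase into a conductor-like polarizable continuum model of acetonitrile, at B3LYP-D3(BJ)/def2-SVP, in electronic energy. Beside it, the barrier, counted from the separated molecules, rises by 2.5 kcal/mol on the way from the gas phase into the SMD (solvation model based on density) continuum model of acetonitrile, at B3LYP-D3(BJ)/def2-SVP, in electronic energy. Turning to the second solvent, the barrier, counted from the separated molecules, moves by 0.9 kcal/mol on the way from the gas phase into a conductor-like polarizable continuum model of toluene, at B3LYP-D3(BJ)/def2-SVP, in electronic energy: the two values count as about the same. Alongside that, the barrier, counted from the separated molecules, rises by 1.8 kcal/mol on the way from the gas phase into the SMD (solvation model based on density) continuum model of toluene, at B3LYP-D3(BJ)/def2-SVP, in electronic energy.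

Where does the step lead? The path closes with a reaction energy that comes to -8.7 kcal/mol between the minima at the two ends of the path, in electronic energy at ωB97M-V/def2-TZVP//B3LYP-D3(BJ)/def2-SVP in the gas phase. The geometry's own level gives a reaction energy that comes to -4.6 kcal/mol between the minima at the two ends of the path, in electronic energy at B3LYP-D3(BJ)/def2-SVP in the gas phase. The step carries a reaction energy that comes to -13.4 kcal/mol between the separate, relaxed molecules of the two sides, in electronic energy at ωB97M-V/def2-TZVP//B3LYP-D3(BJ)/def2-SVP in the gas phase. The blind forecast of -13.0 kcal/mol for the reaction energy in electronic energy between the separate, relaxed molecules of the two sides at ωB97M-V/def2-TZVP//B3LYP-D3(BJ)/def2-SVP in the gas phase proved 0.4 kcal/mol too high, which counts as a hit.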